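`O=[C:3]1[C@@H:5]2[CH:7]=[C:10](c3ccccc3)[C@H:2]([O:4]1)[C:8](C(F)(F)F)=[CH:6]2`

C5-C3 and C2-O4 are the two bonds to break in `O=[C:3]1[C@@H:5]2[CH:7]=[C:10](c3ccccc3)[C@H:2]([O:4]1)[C:8](C(F)(F)F)=[CH:6]2>>O=[C:3]=[O:4].FC(F)(F)[c:8]1[cH:2][c:10](-c2ccccc2)[cH:7][cH:5][cH:6]1`. As drawn, from left to right, this step is a retro-Diels-Alder loss of carbon dioxide from the bicyclic adduct of a 2-pyrone and an alkyne. And which bonds have to be made? None between separate atoms: as drawn, the step forms no new connection, and every other change is a change of bond type. What does the reactant `O=[C:3]1[O:4][C@H:2]2[C:10](c3ccccc3)=[CH:7][C@@H:5]1[CH:6]=[C:8]2C(F)(F)F` look like? You have two bridgehead carbons, C2 and C5, each carrying one hydrogen, and three bridges of two atoms joining them. One bridge is C7 and C10, linked by a double bond; C10, bonded to C2, bears the phenyl group, and C7, bonded to C5, bears a hydrogen. The second is C6 and C8, also linked by a double bond; C8, bonded to C2, bears the trifluoromethyl group, and C6, bonded to C5, bears a hydrogen. The third is O4 and C3, with O4 on C2, and C3 on C5 carrying the carbonyl oxygen. Cut C5-C3 and C2-O4, and what do you get? That third bridge departs as `O=[C:3]=[O:4]`, and O4-C3 rises to a double bond. The six carbons left behind make up the benzene ring of `FC(F)(F)[c:8]1[cH:6][cH:5][cH:7][c:10](-c2ccccc2)[cH:2]1`. In that ring, C5-C7, C5-C6, C10-C2 and C2-C8 gain double-bond character, and the trifluoromethyl and phenyl groups stand meta to each other, with C2 between them. The two barriers are taken from the reactant at its lowest located minimum; one level serves throughout, B3LYP-D3(BJ)/def2-SVP in the gas phase, for geometries and harmonic frequencies too; in this class one molecule passes through the saddle point. The energy that vibrations keep at absolute zero, the zero-point energy, differs between starting point and saddle point: that difference is added to the electronic barrier. A correction of -1.9 kcal/mol leads from this step's barrier of 16.2 kcal/mol in electronic energy to 14.3 kcal/mol with zero-point energy. 356 steps of the class are counted: their median correction is -1.7 kcal/mol, and four of five run from -1.9 kcal/mol to -1.5 kcal/mol; this step's correction lies at the lower end of that range. To estimate a further step of this class, take 1.7 kcal/mol off its electronic barrier and expect to be within 0.2 kcal/mol, as for at least four in five counted steps. What the median correction gives here, 14.5 kcal/mol, misses the computed 14.3 kcal/mol by 0.2 kcal/mol: inside the margin.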